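The 3-chlorophenyl member: `C[C:5](=O)[O:7]/[CH:9]=[CH:4]\[CH:1]=[N:8]\c1cccc(Cl)c1>>C[C:5](=O)[N:8](c1cccc(Cl)c1)/[CH:1]=[CH:4]\[CH:9]=[O:7]`

The cyclopentyl member: `C[C:5](=O)[O:7]/[CH:9]=[CH:4]\[CH:1]=[N:8]\C1CCCC1>>C[C:5](=O)[N:8](C1CCCC1)/[CH:1]=[CH:4]\[CH:9]=[O:7]`

The two reactions shown share their class: either one, taken from left to right as drawn, is a 1,5-shift of an acyl group from oxygen to nitrogen.

Both reactions share the same working part: a chain of five atoms, O7, C9, C4, C1 and N8 in a row, and an acetyl group with its carbonyl carbon C5. On the left-hand side of each reaction stands one molecule that a synthetic chemist reads as an enol ester at one end and an imine at the other: the acetyl group is on O7, with a carbon-carbon double bond between C9 and C4 and a carbon-nitrogen double bond between C1 and N8. On the right-hand side the acetyl group is on N8, which makes an amide, and C9 is now an aldehyde carbon. The new bond is N8-C5; the bond that is gone is O7-C5. Along the chain, C9-O7 rises to a double bond and C1-C4 rises to a double bond, while C4-C9 drops to a single bond and N8-C1 drops to a single bond. The one group that is changed is the group on N8: a 3-chlorophenyl ring in the 3-chlorophenyl member, a cyclopentyl ring in the cyclopentyl member. It stands directly on N8, an atom whose bonds change, on both sides. On the left-hand side that puts it at the other end of the chain from the acetyl group; on the right-hand side it shares N8 with the acetyl group.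

Structures are not part of the comparison: reactants and products are those optimised at B3LYP-D3(BJ)/def2-SVP for both levels; for both members the reaction energy is taken between the reactant and the product, each at its lowest located minimum, right-hand side less left-hand side; which member has the lower, that is the more negative, reaction energy is said only for differences above 1.0 kcal/mol; the four reaction energies are electronic energies, computed for the gas phase. The 3-chlorophenyl member's reaction energy at B3LYP/def2-SVP amounts to 3.7 kcal/mol, the cyclopentyl member's to 0.5 kcal/mol: the cyclopentyl member is lower in reaction energy by 3.2 kcal/mol. At B3LYP-D3(BJ)/def2-SVP the reaction energy of the 3-chlorophenyl member is -1.5 kcal/mol and that of the cyclopentyl member -4.8 kcal/mol; the cyclopentyl member's reaction energy is the lower of the two, by 3.3 kcal/mol. Run the cyclopentyl member's reaction forwards and the 3-chlorophenyl member's backwards, on paper: the energy of that exchange is the cyclopentyl member's reaction energy less the 3-chlorophenyl member's. The shifts from B3LYP/def2-SVP to B3LYP-D3(BJ)/def2-SVP are -5.2 kcal/mol (the 3-chlorophenyl member) and -5.3 kcal/mol (the cyclopentyl member); the difference was -3.2 kcal/mol and becomes -3.3 kcal/mol: a change of 0.1 kcal/mol. The count for this class covers 170 pairs built from 149 reactions: the median shift of a reaction energy is 2.9 kcal/mol in size, the median change of a difference 0.6 kcal/mol; eight in ten differences change by 2.2 kcal/mol or less; for the 112 pairs that can be ranked at B3LYP/def2-SVP, the ranking at B3LYP-D3(BJ)/def2-SVP is the same in 101, reversed in none and too close to call in 11; this pair was itself counted. If a further pair from the class is to be judged, no correction is applied: the difference at B3LYP/def2-SVP is taken over at B3LYP-D3(BJ)/def2-SVP, and eight times out of ten that misses by 2.2 kcal/mol or less; the ranking is kept in 101 of 112 ranked pairs; the 0.6 kcal/mol of a difference compares with 2.9 kcal/mol for a reaction energy on its own: at least double; the accuracy of either level is not what these counts test. This pair's own difference changes by 0.1 kcal/mol between the two settings, within the rule's 2.2 kcal/mol; the cyclopentyl member stays the lower member, at B3LYP/def2-SVP and at B3LYP-D3(BJ)/def2-SVP.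

How often such an estimate holds was counted on some computed cases of the class; for further cases it may hold less often.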